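In `[H]/[O+:4]=[C-:9]/[C:6](=C)[C:1](=O)O>>C=[C:6]=[C:9]([OH:4])[C:1](=O)O`, a carboxylic acid group sits on C6, next to C9, and a methylene end is double-bonded to C6. In this step, as in every member of its class, a carbon-carbon bond forms, a carbon-carbon bond breaks, a carbon-carbon single bond becomes a double bond and a carbon-oxygen double bond becomes a single bond; the members are steps that start from one molecule, all from a public data set and recomputed here. In the steps of one class the same bonds change and the same ones share an atom; the members have at most 10 non-hydrogen atoms.

What sits on the other reacting atoms? C9 has two neighbours, C6 and O4, and bears a formal minus charge. O4 carries a hydrogen, a double bond to C9 and a formal plus charge. C1 is the carbon of the acid group, with its carbonyl oxygen and its hydroxyl group.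

Which bonds change between these atoms? C1-C6 breaks and C1-C9 forms, and the carboxylic acid group passes from C6 to the neighbouring C9. C9-O4 drops to a single bond, and C9-C6 rises to a double bond.

What shape do the reacting atoms take at the saddle point? C1, C6 and C9 form a three-membered ring there, and O4 lies outside it.

What is new in the product? `C=[C:6]=[C:9]([OH:4])[C:1](=O)O` is an allene with C6 as its central carbon. O4 is now a hydroxyl group on C9, C9 also bears the acid group, and the formal charges are gone.

Barriers from the minimum at the reactant end of the path, in electronic energy, in the gas phase, on geometries optimised at B3LYP-D3(BJ)/def2-SVP.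

+0.4 kcal/mol: by so much this step's barrier moves from B3LYP/def2-SVP, 31.0 kcal/mol, to B3LYP-D3(BJ)/def2-SVP, 31.4 kcal/mol. Its class, 62 steps computed alike, has a median of +0.1 kcal/mol for that change, with eight of ten from -0.1 kcal/mol to +0.5 kcal/mol: this step lies inside that span. A small median move, +0.1 kcal/mol: the allowance is what to mind; for a next step computed alike expect the barrier at B3LYP-D3(BJ)/def2-SVP within 0.4 kcal/mol of its barrier at B3LYP/def2-SVP plus the class's median: it held in eight of ten or more of these steps. If nothing is added, this step's barrier at B3LYP/def2-SVP is 0.4 kcal/mol off the one at B3LYP-D3(BJ)/def2-SVP; once the median is added the distance is 0.3 kcal/mol (the sum: 31.1 kcal/mol): within the allowance. This step belongs to the 62 steps counted.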